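`O=[c:6]1[o:8][c:9](C2CCCC2)[n:2][s:3]1`

C9-O8 and S3-C6 are the two bonds that have to break in `O=[c:6]1[o:8][c:9](C2CCCC2)[n:2][s:3]1>>O=[C:6]=[O:8].C1CCC([C:9]#[N+:2][S-:3])C1`. Every other change is one of bond order, at C9-N2 and at C6-O8. As drawn, from left to right, this step is a loss of carbon dioxide from a 1,3,4-oxathiazol-2-one to a nitrile sulfide.

What does the reactant consist of? `O=[c:6]1[o:8][c:9](C2CCCC2)[n:2][s:3]1` is built on a five-membered heterocyclic ring. Its members run from C6 to O8, on to C9, on to N2, on to S3 and back to C6. The three heteroatoms are O8, N2 and S3; the two ring carbons are C6 and C9. C6 carries a carbonyl oxygen outside the ring, besides its ring neighbours O8 and S3. C9 lies between O8 and N2 and bears a cyclopentyl group as its one substituent. S3 has just two neighbours, C6 and N2, and N2 has just two, C9 and S3.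

Where do the two breaking bonds lie in that ring? C9-O8 joins the substituted carbon to the ring oxygen. S3-C6 joins the sulfur to the carbonyl carbon. These two cuts divide the ring into two fragments. One holds C6, O8 and the carbonyl oxygen; the other holds C9, N2 and S3, with the cyclopentyl group still on C9.

What is new in the products? C6-O8 rises to a double bond, and in `O=[C:6]=[O:8]` C6 bears two doubly bonded oxygens and nothing else. C9-N2 rises to a triple bond in `[S-:3][N+:2]#[C:9]C1CCCC1`, an open chain in which C9 bears the cyclopentyl group, N2 a formal positive charge, and S3, now a terminal atom, a formal negative charge.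

Gas phase, electronic energies, barriers from the reactant at its lowest located minimum; the geometries come from B3LYP-D3(BJ)/def2-SVP. From B3LYP-D3(BJ)/def2-SVP to B3LYP-D3(BJ)/def2-TZVP this step's barrier goes from 32.6 kcal/mol to 31.5 kcal/mol: by -1.1 kcal/mol. Its class, 170 steps computed alike, has a median of -0.6 kcal/mol for that change, with eight of ten from -1.0 kcal/mol to -0.3 kcal/mol: this step lies under the lower end of that span. A next step of this class computed alike: its barrier at B3LYP-D3(BJ)/def2-SVP plus the class's median, give or take 0.4 kcal/mol, is what to expect at B3LYP-D3(BJ)/def2-TZVP: it held in eight of ten or more of these steps. On this step itself 32.6 kcal/mol with the median added gives 32.0 kcal/mol, 0.5 kcal/mol from the 31.5 kcal/mol at B3LYP-D3(BJ)/def2-TZVP: outside that allowance; taken as it is, the barrier at B3LYP-D3(BJ)/def2-SVP misses that at B3LYP-D3(BJ)/def2-TZVP by 1.1 kcal/mol; this step is itself among the 170 steps counted.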